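`CS/[CH:8]=[CH:4]/[CH:2]=[CH2:1].CC(=O)OC[CH:7]=[O:3]>>CS[C@H:8]1[CH:4]=[CH:2][CH2:1][O:3][C@@H:7]1COC(C)=O`

`CS/[CH:8]=[CH:4]/[CH:2]=[CH2:1].FC(F)[CH:7]=[O:3]>>CS[C@H:8]1[CH:4]=[CH:2][CH2:1][O:3][C@@H:7]1C(F)F`

Taken from left to right as drawn, each of the two reactions is a hetero-Diels-Alder reaction of a diene with a heterodienophile.

One group separates the two structures: the acetoxymethyl member carries an acetoxymethyl group on C7 where the difluoromethyl member carries a difluoromethyl group. On the left-hand side of each member stand two separate molecules: the same open-chain diene, with C1, C2, C4 and C8 in a row and a methylsulfanyl group on C8, and an aldehyde whose carbonyl carbon is C7 and whose carbonyl oxygen is O3. On the right-hand side of each stands one molecule, a six-membered ring of C8, C4, C2, C1, O3 and C7. The bond changes are the same in both members. The ring has two new bonds, C8-C7 and C1-O3, that the left-hand side lacks. C4-C2 rises to a double bond. Each of C8-C4, C2-C1 and C7-O3 drops to a single bond. The changed group sits directly on C7, an atom whose bonds change, on both sides: on the aldehyde carbon at the left, on the ring carbon between C8 and O3 at the right. In the difluoromethyl member, the two fluorines stand on the carbon bonded to C7; in the acetoxymethyl member, the methylene carbon bonded to C7 carries the ester oxygen.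

Gas phase and electronic energy are common to the four reaction energies; lower means more negative or less positive, and a lower member is named only where the two differ by more than 1.0 kcal/mol; one definition serves both members: right-hand side less left-hand side, taken between the separate, relaxed molecules of the two sides; structures are not part of the comparison: reactants and products are those optimised at B3LYP-D3(BJ)/def2-SVP for both levels.

The reaction energies at B3LYP/def2-SVP are -18.5 kcal/mol (the acetoxymethyl member) and -22.9 kcal/mol (the difluoromethyl member): the difluoromethyl member is lower in reaction energy by 4.4 kcal/mol.

At B3LYP-D3(BJ)/def2-SVP, -28.6 kcal/mol is computed as the reaction energy of the acetoxymethyl member, -30.9 kcal/mol as that of the difluoromethyl member: a difference of 2.3 kcal/mol, and the difluoromethyl member lies lower.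

The difference, the difluoromethyl member's reaction energy less the acetoxymethyl member's, is itself a reaction energy: that of a formal exchange, the difluoromethyl member's reaction run forwards and the acetoxymethyl member's run backwards.

The step from B3LYP/def2-SVP to B3LYP-D3(BJ)/def2-SVP changes the reaction energy of the acetoxymethyl member by -10.1 kcal/mol and that of the difluoromethyl member by -8.0 kcal/mol; the difference between the two changes by 2.1 kcal/mol, from -4.4 kcal/mol to -2.3 kcal/mol.

The count for this class covers 1,499 pairs built from 1,358 reactions: the median shift of a reaction energy is 6.8 kcal/mol in size, the median change of a difference 0.4 kcal/mol; eight in ten differences change by 1.3 kcal/mol or less; a lower member is named at B3LYP/def2-SVP in 1,148 pairs; at B3LYP-D3(BJ)/def2-SVP that member stays lower in 1,013, gives way in 6, and the call is too close in 129; this pair was itself counted for the class.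

On a further pair from this class, the difference at B3LYP/def2-SVP serves as the estimate at B3LYP-D3(BJ)/def2-SVP, to within 1.3 kcal/mol eight times out of ten; the ranking is kept in 1,013 of 1,148 ranked pairs; single reaction energies are shifted at least twice as much, 6.8 kcal/mol against 0.4 kcal/mol in the median; the counts compare one setting with the other and give no verdict on either level.

This pair's own difference changes by 2.1 kcal/mol between the two settings, outside the rule's 1.3 kcal/mol; at B3LYP/def2-SVP as at B3LYP-D3(BJ)/def2-SVP, the lower reaction energy belongs to the difluoromethyl member.

How often such an estimate holds was counted on some computed cases of the class; for further cases it may hold less often.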